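Faced with `CO[CH:10]=[CH2:2].CC(C)[C:4](=[O:3])[O:9][OH:8]>>CO[C@H:10]1[CH2:2][O:8]1.CC(C)[C:4]([OH:3])=[O:9]`, the forecaster reasoned that the methoxy group on C10 should make the double bond markedly more nucleophilic. As drawn, from left to right, this step is an epoxidation of an alkene by a peracid (the Prilezhaev reaction). Partner A is `[CH2:2]=[CH:10]OC`, which bears C2 and C10, and partner B is `CC(C)[C:4](=[O:3])[O:9][OH:8]`, which bears O3, C4, H8, O8 and O9. Three bonds form, C2-O8, C10-O8 and H8-O3, and two break, O8-H8 and O8-O9. C10 carries the methoxy oxygen and C2 is the bare methylene end of the double bond.

What has to be known beyond the drawing? Four things: the height of the barrier, the length of O8-O9 at the transition state, the gap between H8 and O3 there, and the place of the transition state along the path. The forecaster argued that partner B would act as an electrophilic oxygen donor, so this double bond should meet a barrier below that of a simple alkene. It reasoned that counting from the complex would add to the barrier and that zero-point corrections would take something away. O8-O9 should be stretched and only partly broken at the transition state. The forecaster reasoned that the proton transfer would be the last event, so H8 should still sit on O8 and should reach toward O3 only across a long contact. The forecaster concluded that the transition state would be central, with O8-O9 partly broken, H8 not yet moved and the carbon-oxygen bonds still long.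

Does one saddle point connect the two ends? The path runs in one stage, and the saddle point has a single imaginary frequency of 417i cm-1.

What of the peroxide bond? The optimised structures show an O8-O9 distance of 1.43 Å at the reactant end of the path, then an O8-O9 distance of 1.83 Å at the transition state. The forecast of 1.88 Å for O8-O9 was 0.05 Å too long, which counts as a hit.

And the proton? The computed geometry has an O8-H8 distance of 1.00 Å and an H8-O3 distance of 1.67 Å. The forecast of 1.55 Å for H8-O3 was 0.12 Å too short. Along the path H8-O3 and O8-H8 change together.

How do the two carbon-oxygen contacts compare? C10-O8 at the transition state, 2.37 Å, is longer than C2-O8, 2.02 Å. The finished ring has a C2-O8 distance of 1.45 Å at the product end of the path and a C10-O8 distance of 1.43 Å.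

What does reaching that geometry cost, and which partner bears it? Before any energy can be weighed, its terms must be fixed: energies are given in electronic energy with zero-point energy at ωB97M-V/def2-TZVP//B3LYP-D3(BJ)/def2-SVP in the gas phase and a barrier is counted from the complex of the two partners, unless something else is named. For the two partners, the electronic distortion energy of partner A at B3LYP-D3(BJ)/def2-SVP in the gas phase, 2.0 kcal/mol, is smaller than that of partner B, 25.6 kcal/mol. Between them stands an electronic interaction energy of -18.5 kcal/mol between the two distorted partners at the transition state at B3LYP-D3(BJ)/def2-SVP in the gas phase. The path as a whole carries a -50.2 kcal/mol reaction energy in electronic energy with zero-point energy between the minima at the two ends of the path at ωB97M-V/def2-TZVP//B3LYP-D3(BJ)/def2-SVP in the gas phase.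

How high, then, is the climb, and how firm is that height? Level after level on the same structures (the saddle point and the minima on both sides, from B3LYP-D3(BJ)/def2-SVP), the barrier in electronic energy with zero-point energy above the complex of the two partners in the gas phase reads 15.6 kcal/mol at B3LYP-D3(BJ)/def2-SVP, 15.3 kcal/mol at B3LYP-D3(BJ)/def2-TZVP, 28.5 kcal/mol at M06-2X/6-31G(d), 19.1 kcal/mol at PBE0-D3(BJ)/def2-SVP and 26.3 kcal/mol at ωB97M-V/def2-TZVP. The blind forecast of 11.0 kcal/mol for the barrier in electronic energy with zero-point energy above the complex of the two partners at ωB97M-V/def2-TZVP//B3LYP-D3(BJ)/def2-SVP in the gas phase was 15.3 kcal/mol too low.

One last question remains, the place of the saddle point on the path, and it needs a definition: by bond order is meant the Wiberg bond order in the IAO basis, by charge the IAO charge, at B3LYP-D3(BJ)/def2-SVP. Of the bonds that break, O8-O9 has covered 47% of the way to its product bond order at the transition state, and O8-H8 has covered 5% of the way to its product bond order. Of the bonds that form, C2-O8 has covered 38% of the way to its product bond order, C10-O8 has covered 15% of the way to its product bond order and H8-O3 has covered 12% of the way to its product bond order. On average the several forming and breaking bonds stand at 23% of their change in bond order. The blind forecast that the transition state would be central does not hold: the transition state is early.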